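The forecaster could see the two reactants, the two products, and which bonds change between them; it could see no geometry of the saddle point and no energy. The reactants are `[H]/N=[C:4](/C)[O:6]C` and `C[CH2:8]C`. In the first, C4 carries an imine nitrogen, a methyl group and the methoxy oxygen O6. In the second, C8 is the middle carbon of propane and bears H8. The products are `[H]/N=[C:4](/C)[CH:8](C)C` and `C[OH:6]`. Set side by side, the drawings show that C8-C4 forms and H8-O6 forms, while C8-H8 breaks and C4-O6 breaks. The four reacting atoms make up a ring of four atoms at the transition state.

The forecaster reasoned that a cyclic arrangement of this size would be costly to reach. It reasoned that the hydrogen handed from carbon to oxygen would find no stabilising partial charge. The forecaster thought that propane would offer nothing to activate its carbon-hydrogen bond, having neither conjugation nor a heteroatom next to C8. The forecaster argued that the imine nitrogen could take up some electron density as C4 rehybridises, and it judged the methoxy group to be a reasonable leaving group. It concluded that neither would be enough to make the exchange easy, so the barrier was expected to be very high. For the geometry, the forecaster pictured C4-O6 stretched beyond its length in the reactant. The forecaster pictured C8-C4 as still long. The forecaster assumed that the bonds gained and the bonds given up would roughly balance in strength, and it expected breaking and forming to share evenly in the change. It inferred that the transition state should stand between the reactant side and the product side, and its guess was central.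

The RGD1 data set reports no path followed from this saddle point at a DFT level; it assigned the saddle point to this reaction with a trained classifier. The saddle point and the energies are the set's: electronic energies at B3LYP-D3/TZVP in the gas phase, each side as the set optimised it, each molecule on its own. Ours, at B3LYP-D3(BJ)/def2-SVP on the set's geometries, are the bond orders (Wiberg, IAO basis) and the IAO charges.

The geometry of the four-atom ring comes before the energies. In the optimised saddle point the new carbon-carbon contact appears as C8-C4 measuring 2.17 Å at the transition state. On this distance, the forecast of 2.15 Å for C8-C4 is 0.02 Å shorter than the calculated value and counts as a hit. The carbon-oxygen bond of the imidate is found as C4-O6 measuring 2.03 Å. The forecast of 1.95 Å for C4-O6 is 0.08 Å shorter than the calculated value and counts as a hit. The hydrogen between carbon and oxygen is located by C8-H8 measuring 1.34 Å and H8-O6 measuring 1.32 Å.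

Lengths of different kinds of bond are awkward to set against each other, and bond orders put the four on one scale. For the two bonds that form, the bond order of C8-C4 at the transition state, 0.30, and that of H8-O6, 0.31, are about the same. For the two that break, the bond order of C4-O6 at the transition state, 0.31, is smaller than that of C8-H8, 0.40. Each bond order can then be read as a share of that bond's change between reactant and product. Among the forming bonds, C8-C4 stands at 31% of its change in bond order at the transition state, and H8-O6 stands at 36% of its change in bond order. Among the breaking bonds, C8-H8 stands at 57% of its change in bond order, and C4-O6 stands at 71% of its change in bond order. By this measure breaking runs ahead of forming, whereas the forecaster had expected the two to share evenly in the change. Two pairs of these shares can be told apart: C4-O6 is further along than C8-C4 at the transition state, and C4-O6 is further along than H8-O6 at the transition state. The spread among the four is condensed into a synchronicity of 0.79 at the transition state. Over the whole ring, on average the four forming and breaking bonds stand at 49% of their change in bond order at the transition state. As to where the saddle point stands between the two sides, the blind forecast that the transition state would be central holds: the transition state is central.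

The energies come next. The exchange of the two bond pairs comes out with a reaction energy of 7.0 kcal/mol. The back reaction, from the isopropyl imine and methanol, faces a reverse barrier of 73.6 kcal/mol above the separate products. In the forward direction the calculation finds an 80.6 kcal/mol barrier above the separate reactants. For this quantity, the blind forecast of 68.0 kcal/mol for the barrier lies 12.6 kcal/mol under the calculated value.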